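`CC(=O)[C:7]#[N+:1][N-:4]C.C[C:2]#[C:5]Br`

An acetyl group sits on C7 of one reactant, and a methyl group sits on N4 of the same molecule; N1 stands between these two atoms and carries no group. On the other reactant, a methyl group sits on C2 and a bromine atom on C5. The reaction as drawn is `CC(=O)[C:7]#[N+:1][N-:4]C.C[C:2]#[C:5]Br>>CC(=O)[c:7]1[n:1][n:4](C)[c:5](Br)[c:2]1C`. As drawn, from left to right, this step is a 1,3-dipolar cycloaddition of a nitrile imine to an alkyne.

What are the two molecules? The nitrile imine, `C[N-:4][N+:1]#[C:7]C(C)=O`, is an open chain of C7, N1 and N4. C7 and N1 share a triple bond, and N1 and N4 share a single bond. N1 bears a formal positive charge and N4 a formal negative charge. The carbonyl carbon of the acetyl group is bonded directly to C7. The alkyne, `C[C:2]#[C:5]Br`, has its triple bond between C2 and C5, and each of these two carbons bears one substituent.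

Which bonds form? Two bonds form: C7-C2 forms, joining the acetyl-bearing carbon to the methyl-bearing carbon, and N4-C5 forms, joining the methyl-bearing nitrogen to the bromine-bearing carbon. At the saddle point, C7, N1, N4, C5 and C2 form a ring of five atoms.

What becomes of the triple bonds? C7-N1 and C2-C5, each drawn triple in its reactant, are no longer triple in the product.

What is new in the product, `CC(=O)[c:7]1[n:1][n:4](C)[c:5](Br)[c:2]1C`? It has a ring of five atoms, closed by the two new bonds, and it carries no formal charges. In this ring, C7 bears the acetyl group, N4 and C2 each bear a methyl group, C5 bears the bromine atom, and N1 bears no group.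

Gas phase, electronic energies, barriers from the separated molecules; the geometries come from B3LYP-D3(BJ)/def2-SVP. From B3LYP-D3(BJ)/def2-SVP to ωB97M-V/def2-TZVP this step's barrier goes from 5.5 kcal/mol to 9.6 kcal/mol: by +4.1 kcal/mol. Over 103 steps of the class, computed alike, that change has a median of +3.5 kcal/mol; its middle eight tenths run from +2.6 kcal/mol to +4.8 kcal/mol: this step lies inside that span. For a next step of this class computed alike: add the class's median to the barrier at B3LYP-D3(BJ)/def2-SVP and allow for 1.3 kcal/mol: so near the sum came to the barrier at ωB97M-V/def2-TZVP in eight of ten or more of these steps. This step's own sum, 9.0 kcal/mol, misses its barrier at ωB97M-V/def2-TZVP by 0.6 kcal/mol: within the allowance.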